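The reactant `Fc1cc(F)cc([C@@H:2]2C[CH:4]=[CH:5][CH:7]=[CH:6]2)c1` is a cyclohexadiene whose saturated ring carbon C2 carries two things: the hydrogen H2 and a difluorophenyl group. On one side C2 is joined to an unlabelled methylene carbon, on the other to C6. From C6 a conjugated diene runs through C7 and C5 to C4, and C4 is in turn bonded to that same methylene carbon, so C2 and C4 are the two neighbours of one ring atom. The two fluorine atoms stand on the aryl ring, away from every reacting atom. In the product `Fc1cc(F)cc([C:2]2=[CH:6][CH:7]=[CH:5][CH2:4]C2)c1` the hydrogen is found on C4.

The bookkeeping can be read from the drawings. H2-C2 breaks and H2-C4 forms. C2-C6 rises to a double bond and C6-C7 drops to a single bond. C7-C5 rises to a double bond and C5-C4 drops to a single bond. The diene has thereby moved by one position, and C2, now a double-bond carbon, still bears the aryl group.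

From the structures alone, the forecaster pictured a hydrogen passing between two carbons of the same ring through a bridging position. It reasoned that both partial bonds to H2 would be present at once, so that no intermediate and no hidden second stage should appear. The forecaster argued that loss of the old bond and growth of the new one would proceed to like extents and at the same time. The forecaster thought the step would gain some energy from the aryl group joining the conjugated system, and it reasoned that this gain should leave the highest point near the middle of the path. The forecaster judged that the same conjugation should ease the climb somewhat, that the fluorines would matter hardly at all, and that the barrier should still be a high one.

Two conventions are needed to follow the computed path: energies are given in electronic energy at B3LYP-D3(BJ)/def2-SVP in the gas phase, unless something else is named, and a barrier is counted from the minimum at the reactant end of the path, and bond orders are Wiberg bond orders in the IAO basis.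

The place to look on the reactant side is H2 and its two carbon partners: 24% into the stretch of the path in which the bonds change, the electronic energy at B3LYP-D3(BJ)/def2-SVP in the gas phase stands at 24.8 kcal/mol above the minimum at the reactant end of the path; H2-C4 is 1.85 Å long (bond order 0.10), H2-C2 is 1.19 Å long (0.78). The next thing to ask is where the top of the profile stands, and the transition state comes at 52% of the stretch of the path in which the bonds change. On that location, the blind forecast that the transition state would be central holds: judged by how far the bond changes have come, the transition state is central. At the top, the calculation finds a 38.6 kcal/mol barrier in electronic energy above the minimum at the reactant end of the path at B3LYP-D3(BJ)/def2-SVP in the gas phase. A single-point energy on the same geometry gives a 41.2 kcal/mol barrier in electronic energy above the minimum at the reactant end of the path at ωB97M-V/def2-TZVP//B3LYP-D3(BJ)/def2-SVP in the gas phase. The blind forecast of 33.0 kcal/mol for the barrier in electronic energy above the minimum at the reactant end of the path at B3LYP-D3(BJ)/def2-SVP in the gas phase lies 5.6 kcal/mol under the calculated value.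

How the two bonds to H2 share the stretch is the remaining question of timing. In the bond orders, H2-C2 is half changed at 51% of the stretch of the path in which the bonds change, and H2-C4 is half changed at 55% of that stretch. Regarding the sequence, the blind forecast that the two bonds would change together along the path is left without a verdict here. For the form of the profile as a whole, the forecast that the path would run in one stage holds: the path has a single stage.

It remains to see where H2 stands close to the product end of the stretch: 94% into the stretch of the path in which the bonds change, the electronic energy at B3LYP-D3(BJ)/def2-SVP in the gas phase stands at 14.6 kcal/mol above the minimum at the reactant end of the path; H2-C4 is 1.14 Å long (bond order 0.86), H2-C2 is 2.01 Å long (0.05).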